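`c1ccc(O[C:8]([CH:10]=[C:1]=[O:6])=[O:3])cc1.C[CH:9]=[O:5]>>C[C@@H:9]1[O:3][C:8](Oc2ccccc2)=[CH:10][C:1](=[O:6])[O:5]1`

`N#CC[C:8](=[O:3])[CH:10]=[C:1]=[O:6].C[CH:9]=[O:5]>>C[C@H:9]1[O:3][C:8](CC#N)=[CH:10][C:1](=[O:6])[O:5]1`

Taken from left to right as drawn, the one reaction is a [4+2] cycloaddition of an alpha-oxoketene with a carbonyl compound to a 1,3-dioxin-4-one and so is the other.

Both the phenoxy member and the cyanomethyl member take acetaldehyde, `C[CH:9]=[O:5]`, as one molecule on the left-hand side, and in both the other molecule carries the same reacting chain: O3 double-bonded to C8, C8 singly bonded to C10, C10 double-bonded to C1, and C1 double-bonded to O6. In the aldehyde, C9 is double-bonded to O5. Each right-hand side is a single molecule built on a six-membered ring. Its ring atoms in order are C9, O3, C8, C10, C1 and O5.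

Set side by side, the two ends of each reaction differ in the same way. Two bonds form: O3-C9 and C1-O5. No pair of atoms bonded on the left-hand side is parted on the right-hand side. O3-C8 drops to a single bond. C10-C1 drops to a single bond. C9-O5 drops to a single bond. C8-C10 rises to a double bond.

The one group that is changed stands on C8: a phenoxy group, joined through its oxygen, in the phenoxy member, and a cyanomethyl group, joined through its methylene carbon, in the cyanomethyl member. On the left-hand side C8 is the carbon of the O3-C8 double bond; on the right-hand side it is the ring carbon between O3 and C10. The group therefore sits directly on an atom whose bonds change, next to O3, which carries one of the new bonds. The phenyl ring and the cyano group stand further off.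

A reaction energy is, for both members, the difference between the separate, relaxed molecules of the two sides, left-hand side subtracted from right-hand side; the four reaction energies are electronic energies, computed at B3LYP-D3(BJ)/def2-SVP; reactants and products keep their gas-phase structures, and the solvent model is applied to these in a single-point calculation; which member has the lower, that is the more negative, reaction energy is said only for differences above 1.0 kcal/mol.

For the reaction energy in the gas phase the calculation returns -22.0 kcal/mol for the phenoxy member and -31.9 kcal/mol for the cyanomethyl member: a difference of 9.9 kcal/mol, and the cyanomethyl member lies lower.

In a conductor-like polarizable continuum model of acetonitrile the phenoxy member shows a reaction energy of -21.5 kcal/mol, the cyanomethyl member one of -31.3 kcal/mol: the cyanomethyl member is lower in reaction energy by 9.8 kcal/mol.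

On paper, the cyanomethyl member's reaction forwards and the phenoxy member's backwards add up to an exchange, whose energy is the cyanomethyl member's reaction energy less the phenoxy member's.

The step from the gas phase to the conductor-like model of acetonitrile changes the reaction energy of the phenoxy member by +0.5 kcal/mol and that of the cyanomethyl member by +0.6 kcal/mol: the difference goes from -9.9 kcal/mol to -9.8 kcal/mol, a change of 0.1 kcal/mol.

From 468 reactions of this class 824 pairs were formed and counted: 0.5 kcal/mol is the median size of a difference's change, 1.7 kcal/mol that of a reaction energy's shift; in eight pairs out of ten the change is 1.1 kcal/mol or less; 551 pairs can be ranked in the gas phase, and in the conductor-like model of acetonitrile the ranking is unchanged in 502, reversed in 1 and lost, as too close, in 48; that count includes this pair.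

In the case of one more pair from this class, take the difference as it stands in the gas phase and use that value in the conductor-like model of acetonitrile: eight pairs out of ten stay within 1.1 kcal/mol; in 502 of the 551 ranked pairs the lower member stays the same; single reaction energies are shifted at least twice as much, 1.7 kcal/mol against 0.5 kcal/mol in the median; the accuracy of the continuum model is not what these counts test.

Carried over unchanged, this pair's difference would be off by 0.1 kcal/mol, within the 1.1 kcal/mol allowed; the cyanomethyl member stays the lower member, in the gas phase and in the conductor-like model of acetonitrile.

How often such an estimate holds was counted on some computed cases of the class; for further cases it may hold less often.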